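What does the drawing alone establish? `COC/[CH:7]=[CH:5]/[CH:6]=[CH2:2].C[C:1]([N+](=O)[O-])=[CH2:4]>>COC[C@@H:7]1[CH:5]=[CH:6][CH2:2][CH2:4][C@@:1]1(C)[N+](=O)[O-]`

On C1 sit a methyl group and the nitro group, and its neighbour C4 is a methylene end. In the other partner, C7 carries a methoxymethyl group, C5 and C6 carry hydrogen alone, and C2 is a methylene end. Two bonds form: C2-C4 and C7-C1. The drawing also requires a rearrangement of the remaining bonds. C6-C5 rises to a double bond. C2-C6 drops to a single bond. C5-C7 drops to a single bond. C4-C1 drops to a single bond.

As drawn, from left to right, this step is a Diels-Alder reaction.

What has to be known about the structures themselves? The saddle point and the minima on both sides were optimised at B3LYP-D3(BJ)/def2-SVP in the gas phase, and every other level here is a single point on those structures. At the saddle point the reacting atoms form a ring of six atoms, and its shape is exo.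

A sceptic now has two questions. In which direction does each other level shift the barrier, and by how much? How high is the barrier at each of them? Any answer needs a convention: energies are given in electronic energy at B3LYP-D3(BJ)/def2-SVP in the gas phase and a barrier is counted from the separated molecules, unless something else is named.

Take the single points one at a time, beginning with the shifts. For the first of them, going from B3LYP-D3(BJ)/def2-SVP to B3LYP/6-31G(d)//B3LYP-D3(BJ)/def2-SVP, in electronic energy in the gas phase, raises the barrier, counted from the separated molecules, by 11.1 kcal/mol. What happens with that basis set and another functional? Going from B3LYP-D3(BJ)/def2-SVP to M06-2X/6-31G(d)//B3LYP-D3(BJ)/def2-SVP, in electronic energy in the gas phase, raises the barrier, counted from the separated molecules, by 3.0 kcal/mol. And with that same functional on another basis set? Going from B3LYP-D3(BJ)/def2-SVP to M06-2X/def2-TZVP//B3LYP-D3(BJ)/def2-SVP, in electronic energy in the gas phase, raises the barrier, counted from the separated molecules, by 7.7 kcal/mol. The fourth single point keeps that basis set under another functional, and here going from B3LYP-D3(BJ)/def2-SVP to PBE0-D3(BJ)/def2-TZVP//B3LYP-D3(BJ)/def2-SVP, in electronic energy in the gas phase, raises the barrier, counted from the separated molecules, by 2.9 kcal/mol. The fifth keeps the basis set of the geometry's own level, and here going from B3LYP-D3(BJ)/def2-SVP to ωB97X-D/def2-SVP//B3LYP-D3(BJ)/def2-SVP, in electronic energy in the gas phase, raises the barrier, counted from the separated molecules, by 4.6 kcal/mol.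

With the shifts in hand, the barriers themselves can be asked for, in the same sequence. Level after level on the same structures (the saddle point and the minima on both sides, from B3LYP-D3(BJ)/def2-SVP), the barrier in electronic energy above the separated molecules in the gas phase reads 4.9 kcal/mol at B3LYP-D3(BJ)/def2-SVP, 16.0 kcal/mol at B3LYP/6-31G(d), 7.9 kcal/mol at M06-2X/6-31G(d), 12.6 kcal/mol at M06-2X/def2-TZVP, 7.8 kcal/mol at PBE0-D3(BJ)/def2-TZVP and 9.5 kcal/mol at ωB97X-D/def2-SVP.

What separates the two ends of the step? The calculation finds a reaction energy that comes to -47.5 kcal/mol between the separate, relaxed molecules of the two sides, in electronic energy at B3LYP-D3(BJ)/def2-SVP in the gas phase. Beside it stands a reaction energy that comes to -35.4 kcal/mol between the separate, relaxed molecules of the two sides, in electronic energy at B3LYP/6-31G(d)//B3LYP-D3(BJ)/def2-SVP in the gas phase. The next single point gives a reaction energy that comes to -54.3 kcal/mol between the separate, relaxed molecules of the two sides, in electronic energy at M06-2X/6-31G(d)//B3LYP-D3(BJ)/def2-SVP in the gas phase. After it comes a reaction energy that comes to -47.0 kcal/mol between the separate, relaxed molecules of the two sides, in electronic energy at M06-2X/def2-TZVP//B3LYP-D3(BJ)/def2-SVP in the gas phase. Then there is a reaction energy that comes to -49.7 kcal/mol between the separate, relaxed molecules of the two sides, in electronic energy at PBE0-D3(BJ)/def2-TZVP//B3LYP-D3(BJ)/def2-SVP in the gas phase. The fifth single point brings a reaction energy that comes to -55.7 kcal/mol between the separate, relaxed molecules of the two sides, in electronic energy at ωB97X-D/def2-SVP//B3LYP-D3(BJ)/def2-SVP in the gas phase.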